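Begin with the groups beside the reacting atoms, all of them readable in the drawing: `C/[CH:6]=[N+:7](/C)[O-:8].NC(=O)[CH:3]=[CH2:9]>>C[C@@H:6]1[N:7](C)[O:8][CH2:9][C@H:3]1C(N)=O`. As drawn, from left to right, this step is a 1,3-dipolar cycloaddition of a nitrone to an alkene. The nitrone `C/[CH:6]=[N+:7](/C)[O-:8]` carries a methyl group and one hydrogen on C6 and a second methyl group on N7; N7 bears the positive charge and O8 the negative one, with a double bond between C6 and N7. The alkene `NC(=O)[CH:3]=[CH2:9]` carries a carbamoyl group and one hydrogen on C3, while C9 at its other end is a plain methylene end. Two bonds form: C6-C3 forms, joining the nitrone carbon to the carbon with the carbamoyl group, and O8-C9 forms, joining the nitrone oxygen to the methylene end. C6-N7 drops to a single bond, and C3-C9 drops to a single bond. At the saddle point the reacting atoms form a ring of five atoms, in the endo shape with carbamoyl as the reference group, and s-cis at the carbonyl group on C3. The product `C[C@H:6]1[C@H:3](C(N)=O)[CH2:9][O:8][N:7]1C` has a new five-membered ring with the charges gone; C6 now bears its methyl group as a new stereocentre, and C3 its carbamoyl group as a second one. Both barriers count from the separated molecules, at B3LYP-D3(BJ)/def2-SVP, with geometries and harmonic frequencies of that level, as ideal gases at 298.15 K and 1 atm each; in this class two molecules meet at the saddle point. A free energy of activation holds more than the electronic barrier: the changes in zero-point energy and thermal enthalpy, and the entropy change times minus the temperature. This step has an electronic barrier of 3.2 kcal/mol; in free energy it stands at 19.0 kcal/mol: a correction of +15.8 kcal/mol. +14.6 kcal/mol is the entropy term by itself: where two molecules moved and turned freely, one unit does so at the saddle point, and the rest has become vibration. Among 318 steps of this class the correction runs from +13.6 kcal/mol to +15.5 kcal/mol in four cases of five, with +14.6 kcal/mol as its median; the step told here lies over that range. A margin of 1.0 kcal/mol around the electronic barrier plus 14.6 kcal/mol took in at least four in five of these steps: keep it for a further step. 3.2 kcal/mol plus 14.6 kcal/mol makes 17.8 kcal/mol; computed: 19.0 kcal/mol; the gap, 1.2 kcal/mol, lies outside the margin.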